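The bonds to be made in `C/[N+:2]([CH2-:4])=[CH:1]/c1ccccc1.Br[C:8]#[CH:9]>>C[N:2]1[CH2:4][C:8](Br)=[CH:9][C@@H:1]1c1ccccc1` are C1-C9 and C4-C8, and none has to be broken outright. The step drawn here, read from left to right, is a 1,3-dipolar cycloaddition of an azomethine ylide to an alkyne. On the left, the ylide is a chain of three heavy atoms, C1, N2 and C4. N2 bears a methyl group and a formal positive charge; it is joined to C1 by a double bond and to C4 by a single bond. C4 is a methylene carbon with a formal negative charge, and C1 carries one hydrogen atom and a phenyl group. The alkyne is a two-carbon molecule: C8 bears a bromine atom, C9 bears a hydrogen atom, and a triple bond links them. On the right stands one neutral molecule, a five-membered ring of N2, C4, C8, C9 and C1. C1-N2 drops to a single bond, and C8-C9 drops to a double bond, the one double bond in the ring. The methylene carbon C4 is bonded to the bromine-bearing C8, and the phenyl-bearing C1 to the hydrogen-bearing C9. C1 is a stereocentre in the product, drawn with one defined configuration, and both formal charges are gone. The comparison is of electronic energies in the gas phase; a reaction energy is the difference between the separate, relaxed molecules of the two sides; one set of geometries, optimised at B3LYP-D3(BJ)/def2-SVP, serves both levels. At B3LYP/def2-SVP this step's reaction energy is -81.3 kcal/mol; at B3LYP-D3(BJ)/def2-SVP it is -88.3 kcal/mol: the reaction energy shifts by -7.0 kcal/mol. Among the 482 steps counted for this class, the shift has its median at -7.4 kcal/mol; -9.2 kcal/mol to -6.0 kcal/mol holds eight of ten; this step is among those counted and lies inside that span. On a further step of the class, take 7.4 kcal/mol off the value at B3LYP/def2-SVP, and the result estimates its reaction energy at B3LYP-D3(BJ)/def2-SVP; the margin is 1.8 kcal/mol, that span's farthest reach from its median; it is the shift's spread that the margin measures: how near either level comes to the true value is another matter. Worked on this step, -81.3 kcal/mol less 7.4 kcal/mol makes -88.7 kcal/mol, where B3LYP-D3(BJ)/def2-SVP gives -88.3 kcal/mol; the difference, 0.4 kcal/mol, is inside the margin.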